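In the six-membered ring of `CC[c:8]1nc[cH:6][n:3][n:4]1`, C8 carries an ethyl group and is bonded to N4 and to a further ring nitrogen, while C6 carries a hydrogen and is bonded to N3; N3 and N4 are bonded to each other. In `Clc1cccc([C:5]#[CH:1])c1`, the alkyne carbon C5 carries a phenyl ring with chlorine in the meta position, and the alkyne carbon C1 carries a hydrogen. The reaction as drawn is `CC[c:8]1nc[cH:6][n:3][n:4]1.Clc1cccc([C:5]#[CH:1])c1>>CC[c:8]1nc[cH:6][cH:1][c:5]1-c1cccc(Cl)c1.[N:3]#[N:4]`. Reading across the arrow, C8-C5 and C6-C1 form, C8-N4 and N3-C6 break, and N3 and N4 leave as dinitrogen. The ethyl-bearing carbon thus meets the aryl-bearing carbon, and the two hydrogen-bearing carbons meet each other. The remaining ring nitrogen stays in place, so a new six-membered ring with one nitrogen closes, with the ethyl group and the aryl group on neighbouring carbons. The saddle point and the minima on both sides were optimised at B3LYP-D3(BJ)/def2-SVP in the gas phase, and every other level below is a single point on those geometries. The step drawn here, read from left to right, is a Diels-Alder reaction of a triazine or pyridazine with an alkyne in which dinitrogen leaves in the same kinetic step. From the saddle point the path followed at this level leads down to the aromatic ring and dinitrogen and passes the bicyclic adduct's geometry without stopping at a minimum.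

How high does the saddle point stand above the two separated molecules, and what energy lies between the two sides of the reaction? How far do these numbers differ from level to level when the geometries stay as they are? In what comes next, unless the sentence names something else, read every energy as electronic energy at B3LYP-D3(BJ)/def2-SVP in the gas phase and every barrier as measured from the separated molecules. The level of the geometries themselves gives a barrier that comes to 18.4 kcal/mol in electronic energy above the separated molecules at B3LYP-D3(BJ)/def2-SVP in the gas phase. For the step as a whole, the calculation has a reaction energy of -95.0 kcal/mol in electronic energy between the separate, relaxed molecules of the two sides at B3LYP-D3(BJ)/def2-SVP in the gas phase.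

What does the dispersion term contribute? With the same functional and basis set and that term taken away, the saddle point has a barrier that comes to 29.3 kcal/mol in electronic energy above the separated molecules at B3LYP/def2-SVP//B3LYP-D3(BJ)/def2-SVP in the gas phase. The two sides of the step are separated by a reaction energy of -89.8 kcal/mol in electronic energy between the separate, relaxed molecules of the two sides at B3LYP/def2-SVP//B3LYP-D3(BJ)/def2-SVP in the gas phase. At B3LYP-D3(BJ)/def2-SVP, in electronic energy, the D3(BJ) dispersion term lowers the barrier, counted from the separated molecules, by 10.9 kcal/mol.

The next change concerns the basis set alone: the single point on the saddle geometry comes with a barrier that comes to 21.6 kcal/mol in electronic energy above the separated molecules at B3LYP-D3(BJ)/def2-TZVP//B3LYP-D3(BJ)/def2-SVP in the gas phase. The two ends of the step are then separated by a reaction energy of -93.9 kcal/mol in electronic energy between the separate, relaxed molecules of the two sides at B3LYP-D3(BJ)/def2-TZVP//B3LYP-D3(BJ)/def2-SVP in the gas phase. With B3LYP-D3(BJ)/def2-SVP as the reference, B3LYP-D3(BJ)/def2-TZVP//B3LYP-D3(BJ)/def2-SVP gives a barrier, counted from the separated molecules, that is 3.2 kcal/mol higher, in electronic energy in the gas phase.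

With a change of functional at the original basis set, the saddle point has a barrier that comes to 15.4 kcal/mol in electronic energy above the separated molecules at PBE0-D3(BJ)/def2-SVP//B3LYP-D3(BJ)/def2-SVP in the gas phase. The step as a whole comes with a reaction energy of -96.9 kcal/mol in electronic energy between the separate, relaxed molecules of the two sides at PBE0-D3(BJ)/def2-SVP//B3LYP-D3(BJ)/def2-SVP in the gas phase. With B3LYP-D3(BJ)/def2-SVP as the reference, PBE0-D3(BJ)/def2-SVP//B3LYP-D3(BJ)/def2-SVP gives a barrier, counted from the separated molecules, that is 3.0 kcal/mol lower, in electronic energy in the gas phase.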